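Two bonds have to be made in `C[N-:7][N+:8]#[C:6]C(F)(F)F.Fc1ccc(C[C:9]#[CH:1])cc1>>C[n:7]1[n:8][c:6](C(F)(F)F)[cH:1][c:9]1Cc1ccc(F)cc1`: C6-C1 and N7-C9. The step drawn here, read from left to right, is a 1,3-dipolar cycloaddition of a nitrile imine to an alkyne. No bond has to break as drawn.

I go through the left side atom by atom. In the nitrile imine a methyl group stands on N7, which carries the formal negative charge. N7 is joined to N8, which carries the formal positive charge. N8 is joined to C6 by a triple bond, and C6 bears the trifluoromethyl group. In the alkyne C1 is the terminal carbon and carries a hydrogen. C1 is joined to C9 by a triple bond. C9 bears a methylene group, and that methylene group links to a benzene ring with a fluorine atom opposite. Done with the left side.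

Now the right side. The drawn product has a five-membered ring, and I walk round it: N7, N8, C6, C1, C9, back to N7. The methyl group stays on N7. The trifluoromethyl group stays on C6. The methylene group stays on C9. C1 carries the one ring hydrogen. So N7 meets C9, and C6 meets C1. C6-N8 and C1-C9, both triple on the left, are ring bonds on the right. N8-N7 is a ring bond on the right too.

I now walk the path from the reactant end, and I need my conventions in place. Read every energy as electronic energy at B3LYP-D3(BJ)/def2-SVP in the gas phase unless the sentence names something else, and every barrier as measured from the complex of the two partners. Bond orders are Wiberg bond orders in the IAO basis. The atoms to watch are C6, C1, N7 and C9. At 2% of the stretch of the path in which the bonds change the electronic energy at B3LYP-D3(BJ)/def2-SVP in the gas phase is 9.9 kcal/mol above the complex of the two partners, with C6-C1 at 2.51 Å (bond order 0.09), N7-C9 at 2.70 Å (0.06).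

Where does the transition state lie? The transition state lies at 17% of the stretch of the path in which the bonds change. I commit to that spot and take its height. The path carries a barrier in electronic energy above the complex of the two partners at B3LYP-D3(BJ)/def2-SVP in the gas phase that comes to 11.8 kcal/mol. Beside it I set a barrier in electronic energy above the complex of the two partners at ωB97M-V/def2-TZVP//B3LYP-D3(BJ)/def2-SVP in the gas phase that comes to 13.9 kcal/mol.

How far have the bond changes come at the transition state? Judged by how far the bond changes have come at the transition state, 14% on average (under 40% early, over 60% late), the transition state is early; the per cent of the stretch says where it lies on the way, which is another measure.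

Do C6-C1 and N7-C9 change together, or one after the other? Along the path C6-C1 changes before N7-C9. At what point of the stretch is each of them half changed? C6-C1 is half changed at 39% of the stretch of the path in which the bonds change, and N7-C9 is half changed at 60% of that stretch. The path has a single stage.

Now I return to C6, C1, N7 and C9. At 100% of the stretch of the path in which the bonds change the electronic energy at B3LYP-D3(BJ)/def2-SVP in the gas phase is 89.4 kcal/mol below the complex of the two partners, with C6-C1 at 1.43 Å (bond order 1.27), N7-C9 at 1.47 Å (1.17). The point at 100% of that stretch is not the path's end: its energy stands 19.4 kcal/mol above the minimum at the product end of the path. The whole step has a -108.8 kcal/mol reaction energy in electronic energy between the minima at the two ends of the path at B3LYP-D3(BJ)/def2-SVP in the gas phase.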